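Look at the two molecules before anything else. In `C[C:9]#[N+:4][CH2-:3]` the methylene carbon C3 carries the formal negative charge, its neighbour N4 the positive one, and C9 at the other end of the chain holds a methyl group. In `C[C:7]1=[CH:6]C1` the double bond C7-C6 lies inside a three-membered ring; C7 bears a methyl group, C6 only a hydrogen.

What has to happen to reach `C[C:9]1=[N:4][CH2:3][C@H:6]2C[C@@:7]12C`? Two new bonds: C9-C7 forms and C3-C6 forms. That closes a five-membered ring onto the three-membered one, and the two rings share the pair of carbons that were doubly bonded. The methyl-bearing end of one molecule meets the methyl-bearing end of the other, so you find two neighbouring ring carbons each with a methyl group. In the drawing C7-C6 drops to a single bond, and C9-N4 drops from a triple to a double bond.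

Now the questions. How high is the saddle point for this step? How far does that number depend on the level named beside it? You need a convention before any value: energies are given in electronic energy at B3LYP-D3(BJ)/def2-SVP in the gas phase, unless something else is named, and a barrier is counted from the separated molecules. The saddle point and the minima on both sides were optimised at B3LYP-D3(BJ)/def2-SVP; every other level is a single point on those geometries.

Start at the geometry's own level, where you meet a barrier of 1.2 kcal/mol in electronic energy above the separated molecules at B3LYP-D3(BJ)/def2-SVP in the gas phase. How much of that value belongs to the dispersion term? Here at B3LYP-D3(BJ)/def2-SVP, in electronic energy, the D3(BJ) dispersion term lowers the barrier, counted from the separated molecules, by 6.3 kcal/mol. With that term left out, the calculation gives a barrier of 7.6 kcal/mol in electronic energy above the separated molecules at B3LYP/def2-SVP//B3LYP-D3(BJ)/def2-SVP in the gas phase. Stay with this level's family and change the basis set, and you get a barrier of 6.8 kcal/mol in electronic energy above the separated molecules at B3LYP/6-31G(d)//B3LYP-D3(BJ)/def2-SVP in the gas phase. Against the starting level, going from B3LYP-D3(BJ)/def2-SVP to B3LYP/6-31G(d)//B3LYP-D3(BJ)/def2-SVP, in electronic energy in the gas phase, raises the barrier, counted from the separated molecules, by 5.6 kcal/mol.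

What about the dispersion term kept and the basis set changed? On the same geometries you now find a barrier of 3.1 kcal/mol in electronic energy above the separated molecules at B3LYP-D3(BJ)/def2-TZVP//B3LYP-D3(BJ)/def2-SVP in the gas phase. In terms of the shift, going from B3LYP-D3(BJ)/def2-SVP to B3LYP-D3(BJ)/def2-TZVP//B3LYP-D3(BJ)/def2-SVP, in electronic energy in the gas phase, raises the barrier, counted from the separated molecules, by 1.8 kcal/mol. One level remains, and for it going from B3LYP-D3(BJ)/def2-SVP to ωB97X-D/def2-TZVP//B3LYP-D3(BJ)/def2-SVP, in electronic energy in the gas phase, raises the barrier, counted from the separated molecules, by 3.7 kcal/mol.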